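The ylide `[CH2-:9]/[N+:1](C)=[CH:8]\C#N` carries a formal positive charge on N1 and a formal negative charge on the methylene carbon C9. N1 also bears a methyl group, and its other carbon neighbour, C8, holds one hydrogen and the cyano group. The partner `[CH2:4]=[C:7](C)C(C)=O` has an unsubstituted methylene end, C4, doubly bonded to C7, which bears a methyl and an acetyl group. In the step `C/[N+:1]([CH2-:9])=[CH:8]/C#N.CC(=O)[C:7](C)=[CH2:4]>>CC(=O)[C@:7]1(C)[C@@H:8](C#N)[N:1](C)[CH2:9][CH2:4]1` the bonds C8-C7 and C9-C4 form. The product `CC(=O)[C@@]1(C)CCN(C)[C@@H]1C#N` is a five-membered ring in which the carbon with methyl and acetyl has four carbon neighbours and stands next to the carbon with the cyano group. The transition state has the endo shape, with the enone s-cis.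

The forecaster reasoned that the cyano group on C8 stabilises the ylide and makes it a moderate dipole, so that the barrier should lie where stabilised ylides usually put it. It reasoned that building a fully substituted carbon at C7 would add to the cost in the endo, s-cis arrangement. For the reaction energy the forecaster argued from the trade of two pi bonds for two sigma bonds, and it thought that the lost delocalisation of ylide and enone would offset a part of the gain.

A convention is needed before any energy is quoted: barriers are counted from the separated molecules; unless something else is named they are given in electronic energy, in the gas phase, at ωB97M-V/def2-TZVP//B3LYP-D3(BJ)/def2-SVP. With that convention the saddle point has a barrier of -3.2 kcal/mol in electronic energy above the separated molecules at ωB97M-V/def2-TZVP//B3LYP-D3(BJ)/def2-SVP in the gas phase. On the height of the saddle point, the blind forecast of 11.0 kcal/mol for the barrier in electronic energy above the separated molecules at ωB97M-V/def2-TZVP//B3LYP-D3(BJ)/def2-SVP in the gas phase came out 14.2 kcal/mol too high. The ring closure comes with a reaction energy of -61.4 kcal/mol in electronic energy between the separate, relaxed molecules of the two sides at ωB97M-V/def2-TZVP//B3LYP-D3(BJ)/def2-SVP in the gas phase. The blind forecast of -42.0 kcal/mol for the reaction energy in electronic energy between the separate, relaxed molecules of the two sides at ωB97M-V/def2-TZVP//B3LYP-D3(BJ)/def2-SVP in the gas phase came out 19.4 kcal/mol too high.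

The same saddle point can be counted from another starting point. For that second count the calculation finds a barrier of 5.4 kcal/mol in electronic energy above the complex of the two partners at ωB97M-V/def2-TZVP//B3LYP-D3(BJ)/def2-SVP in the gas phase. At the level of the geometries, counted from the complex of the two partners the barrier in electronic energy at B3LYP-D3(BJ)/def2-SVP in the gas phase is 12.2 kcal/mol higher than counted from the separated molecules. One caution: in a basis of this size each partner borrows the other's basis functions once the two are close, which lowers the complex and the transition state by a few kcal/mol against the separated molecules (basis-set superposition).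

The remaining variable is the level of theory applied to unchanged geometries: keeping the structures of the saddle point and of the minima on both sides as B3LYP-D3(BJ)/def2-SVP gave them, the barrier in electronic energy above the separated molecules in the gas phase is -9.6 kcal/mol at B3LYP-D3(BJ)/def2-SVP, -5.1 kcal/mol at B3LYP-D3(BJ)/def2-TZVP, -3.4 kcal/mol at M06-2X/def2-TZVP, -6.6 kcal/mol at ωB97X-D/def2-SVP and -3.2 kcal/mol at ωB97M-V/def2-TZVP. Taken singly against the geometry's own level, going from B3LYP-D3(BJ)/def2-SVP to ωB97X-D/def2-SVP//B3LYP-D3(BJ)/def2-SVP, in electronic energy in the gas phase, raises the barrier, counted from the separated molecules, by 3.0 kcal/mol. With the functional kept, going from B3LYP-D3(BJ)/def2-SVP to B3LYP-D3(BJ)/def2-TZVP//B3LYP-D3(BJ)/def2-SVP, in electronic energy in the gas phase, raises the barrier, counted from the separated molecules, by 4.5 kcal/mol. Finally, going from B3LYP-D3(BJ)/def2-SVP to M06-2X/def2-TZVP//B3LYP-D3(BJ)/def2-SVP, in electronic energy in the gas phase, raises the barrier, counted from the separated molecules, by 6.2 kcal/mol.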